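`[CH3:9][OH:4].CC(C)OC[C:7](C)=[O:6]>>[CH2:9]=[O:4].CC(C)OC[C@H:7](C)[OH:6]`

`[CH3:9][OH:4].C[C:7](Cc1ccccn1)=[O:6]>>[CH2:9]=[O:4].C[C@H:7](Cc1ccccn1)[OH:6]`

Each of the two reactions drawn here, read from left to right, is an uncatalysed transfer of two hydrogens from an alcohol to a carbonyl group.

One group separates the two ketones: the isopropoxy member carries an isopropoxy group, bound through its oxygen, and the 2-pyridyl member carries a 2-pyridyl group, a six-membered ring with one nitrogen, bound through the ring carbon next to that nitrogen. In both members this group stands on a methylene carbon, and that methylene carbon is bonded to the carbonyl carbon C7. The changed group is attached to no atom that gains or loses a bond; it stands one carbon away from C7. Besides the methylene carbon, C7 bears a methyl group and the double bond to O6. The other reactant in both members is methanol, with H9 on its carbon C9 and H4 on its oxygen O4. H9-C7 and H4-O6 form; H9-C9 and O4-H4 break. C9-O4 rises to a double bond, and C7-O6 drops to a single bond. The products are formaldehyde, which holds C9 and O4, and a secondary alcohol that keeps the isopropoxy group in the isopropoxy member and the 2-pyridyl group in the 2-pyridyl member. C7 then bears the former H9, O6, the methyl group and the methylene carbon.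

No lower barrier is named where the two lie within 1.0 kcal/mol; every barrier below is an electronic energy in the gas phase; both members' barriers are counted from the separated molecules; the energies at both levels rest on the geometries optimised at B3LYP-D3(BJ)/def2-SVP.

The isopropoxy member comes to a barrier of 26.4 kcal/mol at B3LYP/def2-SVP, the 2-pyridyl member to one of 27.8 kcal/mol; the gap is 1.4 kcal/mol, and the lower barrier is the isopropoxy member's.

For the isopropoxy member the barrier at B3LYP-D3(BJ)/def2-SVP is 22.0 kcal/mol, for the 2-pyridyl member it is 22.3 kcal/mol: the two lie 0.3 kcal/mol apart, too close to call.

With the change of level the isopropoxy member's barrier moves by -4.4 kcal/mol and the 2-pyridyl member's by -5.5 kcal/mol; the gap between the two, counted as the 2-pyridyl member's barrier less the isopropoxy member's, changes from +1.4 kcal/mol to +0.3 kcal/mol, by 1.1 kcal/mol.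

Over 250 counted pairs, made of 226 reactions of this class, barriers move by 5.2 kcal/mol in the median, gaps by 0.6 kcal/mol, each taken without its sign; in eight of ten pairs the gap moves by 1.2 kcal/mol at most; 144 of the pairs have a gap that is called at B3LYP/def2-SVP: at B3LYP-D3(BJ)/def2-SVP the order is kept in 111 of these, turned round in none and too close to call in 33; this pair is one of those counted.

Turning to a further pair of the class, take the gap at B3LYP/def2-SVP as the estimate of the gap at B3LYP-D3(BJ)/def2-SVP, usually to within 1.2 kcal/mol; against a gap's 0.6 kcal/mol, a barrier's own median move is 5.2 kcal/mol: twice as much or more; the 1.2 kcal/mol comes from the spread of the gaps' moves and says nothing of the error of either level.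

Here the gap moves by 1.1 kcal/mol, which is within the allowance of 1.2 kcal/mol; and the order that is called at B3LYP/def2-SVP cannot be called at B3LYP-D3(BJ)/def2-SVP.

How often such an estimate holds was counted on some computed cases of the class; for further cases it may hold less often.

Outside that comparison, on the same geometries, the more reliable ωB97M-V/def2-TZVP gives barriers of 31.2 kcal/mol for the isopropoxy member and 31.6 kcal/mol for the 2-pyridyl member.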